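`COc1ccc(/[CH:9]=[CH:6]\[O:8][CH2:1][CH:2]=[CH2:3])cc1`

Let us begin with what hangs on the atoms that will react. A para-methoxyphenyl group sits on C9, and C9 is double-bonded to C6. C6 carries O8, and O8 carries an allyl chain running C1, C2, C3, with C3 as its terminal methylene. The six atoms from C9 round to C3 are the ones we follow. We write the whole step on the board: `COc1ccc(/[CH:9]=[CH:6]\[O:8][CH2:1][CH:2]=[CH2:3])cc1>>COc1ccc([C@H:9]([CH2:3][CH:2]=[CH2:1])[CH:6]=[O:8])cc1`. C9-C3 forms and O8-C1 breaks. C6-O8 rises to a double bond, and C1-C2 rises to a double bond. C9-C6 drops to a single bond, and C2-C3 drops to a single bond. The aryl group stays on C9, which now also holds C3 and the aldehyde carbon C6.

As drawn, from left to right, this step is a Claisen-type [3,3]-sigmatropic rearrangement of an allyl vinyl or allyl aryl ether, sulfide or amine.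

The forecaster reasoned that the aryl group should be able to carry positive or radical character at C9. It expected O8-C1 to loosen ahead of the formation of C9-C3 for that reason. The forecaster pictured a single pericyclic event with one transition state and no intermediate. The forecaster argued that the lost aryl conjugation and the overall exothermic course should place the transition state near the middle of the path. The forecaster guessed a barrier figure from the class of the step and from that lost conjugation.

Now we walk the path from the reactant end, and before any energy goes on the board we fix our conventions. The setting, unless another is named: electronic energy, B3LYP-D3(BJ)/def2-SVP, the gas phase, with a barrier measured from the minimum at the reactant end of the path. By bond order is meant the Wiberg bond order in the IAO basis, by charge the IAO charge.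

We keep our eyes on C9-C3 and O8-C1 as we move along: 4% of the way along the stretch of the path in which the bonds change, the electronic energy at B3LYP-D3(BJ)/def2-SVP in the gas phase lies 12.4 kcal/mol above the minimum at the reactant end of the path; C9-C3 measures 2.77 Å (bond order 0.04), O8-C1 measures 1.53 Å (0.84).

Where on this stretch does the transition state lie? The transition state is reached at 38% of the stretch of the path in which the bonds change. What do C9-C3 and O8-C1 look like at that point? 38% of the way along the stretch of the path in which the bonds change, the electronic energy at B3LYP-D3(BJ)/def2-SVP in the gas phase lies 24.5 kcal/mol above the minimum at the reactant end of the path; C9-C3 measures 2.49 Å (bond order 0.24), O8-C1 measures 2.01 Å (0.37). As to the position of that saddle point, the blind forecast that the transition state would be central holds: early or late is judged here by the bond orders: on average the two forming and breaking bonds have come 43% of their way at the transition state (early under 40%, late over 60%), which makes it central; the place on the way, in per cent of the stretch, is a second measure.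

How high does the climb go? The calculation gives a barrier that comes to 31.0 kcal/mol in electronic energy above the minimum at the reactant end of the path at ωB97M-V/def2-TZVP//B3LYP-D3(BJ)/def2-SVP in the gas phase. Beside it stands a barrier that comes to 24.5 kcal/mol in electronic energy above the minimum at the reactant end of the path at B3LYP-D3(BJ)/def2-SVP in the gas phase. The blind forecast of 27.0 kcal/mol for the barrier in electronic energy above the minimum at the reactant end of the path at B3LYP-D3(BJ)/def2-SVP in the gas phase lies 2.5 kcal/mol over the calculated value.

Do the two bonds change together, or one after the other? O8-C1 is half changed at 31% of the stretch of the path in which the bonds change, and C9-C3 is half changed at 61% of that stretch. The blind forecast that O8-C1 would change before C9-C3 along the path holds: along the path O8-C1 changes before C9-C3.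

How many stages does the path pass through? The forecast that the path would run in one stage holds: the path has a single stage.

We return once more to C9-C3 and O8-C1: 98% of the way along the stretch of the path in which the bonds change, the electronic energy at B3LYP-D3(BJ)/def2-SVP in the gas phase lies 1.7 kcal/mol below the minimum at the reactant end of the path; C9-C3 measures 1.68 Å (bond order 0.87), O8-C1 measures 2.55 Å (0.03). The path goes on beyond the point at 98% of that stretch: the energy there is still 10.2 kcal/mol above the minimum at the product end of the path. For the step as a whole we have a reaction energy that comes to -11.9 kcal/mol in electronic energy between the minima at the two ends of the path at B3LYP-D3(BJ)/def2-SVP in the gas phase.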